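Let us start, as always, with the drawing. You have `O=C1OC[C@@H:8]1[NH2:4]`, a ring of four atoms made of a carbonyl carbon, a ring oxygen, a methylene carbon and C8. C8 sits next to the carbonyl carbon and carries two things outside the ring: the hydrogen H8 and the amino nitrogen N4. N4 in turn carries H4 and one further hydrogen that stays where it is. The products are `[H][H]` and `[H]/N=C1/COC1=O`.

Which bonds must change? C8-H8 breaks. N4-H4 breaks. H4-H8 forms. N4-C8 rises to a double bond. The four reacting atoms C8, H8, H4 and N4 make up a ring of four atoms at the transition state.

What would one expect from the structures alone? A forecaster who saw no number reasoned that nothing could hold a partly made hydrogen molecule in place except the saddle point itself, so it expected a single saddle and a single stage. The forecaster pictured H8 leaving as a hydride pushed out by the nitrogen lone pair, and it pictured H4 leaving as a proton. It thought the hydride movement would start the process, so it expected C8-H8 to change before N4-H4. The forecaster judged that eliminations through four centres should be costly, since the two hydrogens would have to meet at close range with poorly aligned orbitals. It thought the neighbouring carbonyl group would give some help to the loss of H8, which is probably mistaken, since an electron-withdrawing carbonyl group tends to hinder the loss of a hydride from the carbon next to it. The forecaster assumed the loss of hydrogen to be uphill, so it expected a late transition state.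

Now walk the path from the reactant end. Two conventions come in here: unless something else is named, an energy here is an electronic energy at B3LYP-D3(BJ)/def2-SVP in the gas phase, and a barrier is counted from the minimum at the reactant end of the path; and charges are IAO charges and bond orders are Wiberg bond orders in the IAO basis.

Where do the two hydrogens stand at the start of the stretch? Look at the gap between H8 and H4 and at the two bonds that still hold them: 6% into the stretch of the path in which the bonds change, the electronic energy at B3LYP-D3(BJ)/def2-SVP in the gas phase stands at 56.8 kcal/mol above the minimum at the reactant end of the path; H4-H8 is 1.53 Å long (bond order 0.00), C8-H8 is 1.31 Å long (0.84), N4-H4 is 1.09 Å long (0.81).

Next, move on to the middle of the stretch and look at the same three bonds again, with an eye on what lies between the two hydrogens: 50% into that stretch the energy stands at 109.1 kcal/mol; H4-H8 is 1.04 Å long (bond order 0.26), C8-H8 is 1.57 Å long (0.25), N4-H4 is 1.49 Å long (0.13).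

How many stages does the path have? On the shape of the path: the blind forecast that the path would run in one stage holds: along the path the bonds change in one stage.

Which of the two bonds to hydrogen goes ahead of the other? On the sequence: the forecast that C8-H8 would change before N4-H4 along the path meets numbers that point both ways: the lengths at the start of the stretch put C8-H8 ahead, while the bond orders at its middle put N4-H4 ahead, so neither bond leads by enough on every measure for a firm call.

Where on this stretch is the saddle point? The calculation says that the transition state comes at 46% of the stretch of the path in which the bonds change. On its position: the blind forecast that the transition state would be late does not hold: judged by how far the bond changes have come, the transition state is central.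

How high is the top? For the path itself the calculation gives a 109.7 kcal/mol barrier in electronic energy above the minimum at the reactant end of the path at B3LYP-D3(BJ)/def2-SVP in the gas phase. On the same geometries the calculation also gives a 113.3 kcal/mol barrier in electronic energy above the minimum at the reactant end of the path at ωB97M-V/def2-TZVP//B3LYP-D3(BJ)/def2-SVP in the gas phase. On the height: the blind forecast of 80.0 kcal/mol for the barrier in electronic energy above the minimum at the reactant end of the path at B3LYP-D3(BJ)/def2-SVP in the gas phase came out 29.7 kcal/mol too low.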